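How far apart do two kinds of calculation on the same geometries put the barrier of this step, and what do I allow for on a next step of its kind?

Let us take it slowly and begin with the drawing: `N/[CH:1]=[CH:4]\O.C=[CH:6][NH:9]N>>C=[CH:6][C@H:1](N)[C@H:4](O)[NH:9]N`. In the left-hand molecule, C1 carries an amino group and C4 a hydroxyl group. Each of these two carbons also has one hydrogen, and a double bond joins them. In the second molecule, C6 has one hydrogen and is joined by a double bond to a terminal methylene group. C6 is also bonded to N9, which bears one hydrogen and an amino group, making this molecule a hydrazine with a vinyl group on one nitrogen.

This step is classed by the bonds that change in it: a carbon-carbon bond forms, a carbon-nitrogen bond forms, a carbon-nitrogen bond breaks and a carbon-carbon double bond becomes a single bond; the other members are steps that start from two molecules, taken from a public data set and computed anew, that share this pattern. Of a structure only the changing bonds, and which of them have an atom in common, decide on membership; 10 non-hydrogen atoms is the largest member's size.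

Now follow the labelled atoms. The N9-C6 bond breaks, C6-C1 forms, N9-C4 forms, and C1-C4 drops to a single bond. At the saddle point, C1, C4, N9 and C6 make up a ring of four atoms. In the product, C1 now bears the vinyl group through C6 beside its amino group, and C4 bears the hydrazine unit through N9 beside its hydroxyl group, each carbon a drawn stereocentre.

Barriers from the separated molecules, in electronic energy, in the gas phase, on geometries optimised at B3LYP-D3(BJ)/def2-SVP. The barrier of this step: 52.5 kcal/mol at B3LYP-D3(BJ)/def2-SVP; 55.7 kcal/mol at ωB97M-V/def2-TZVP; the move, +3.2 kcal/mol. Over 217 steps of the class, computed alike, that change has a median of +3.7 kcal/mol; its middle eight tenths run from +2.1 kcal/mol to +5.5 kcal/mol: this step lies inside that span. What carries over to a next step computed alike is the barrier at B3LYP-D3(BJ)/def2-SVP plus the class's median, with an allowance of 1.8 kcal/mol, as an estimate of the barrier at ωB97M-V/def2-TZVP: of the steps counted, eight of ten or more bear that out. If nothing is added, this step's barrier at B3LYP-D3(BJ)/def2-SVP is 3.2 kcal/mol off the one at ωB97M-V/def2-TZVP; the sum with the median, 56.2 kcal/mol, is 0.5 kcal/mol off, within the allowance. This step is one of the 217 steps counted.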